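What do the structures show? The reactant `[CH3:4]C[C@@H](C)N[CH:5]=[O:2]` is a formamide whose nitrogen sits on a secondary carbon that also bears a methyl group and an ethyl group. C4 is the terminal carbon of that ethyl group, and it carries H4a and H4b among its hydrogens. At the other side of the nitrogen stands the formyl carbon C5, doubly bonded to O2. With labels the reactant is written `C[C@H](C[CH3:4])N[CH:5]=[O:2]`.

Which bonds must change? The products are `C[C@@H]1C[CH-:4][O+:2]=[CH:5]N1` and `[H][H]`. C4-H4b breaks and C4-H4a breaks, H4b-H4a forms, and C4-O2 forms. The new carbon-oxygen bond closes a ring of six atoms, in which C4 is drawn with a formal negative charge and O2 with a formal positive one.

What would one expect from these drawings alone? The forecaster reasoned that the step amounts to loss of dihydrogen from one saturated carbon, and that the oxygen would then capture the bare carbon left at C4. The forecaster judged that the two hydrogens would get no help from any neighbouring group. It reasoned that their joint removal should be the hard part of the step and that the barrier should therefore be very high. The forecaster expected a single saddle point governed by the hydrogen motion, and it expected the carbon-oxygen contact to remain long there. The ring bond should then close only on the descent, so that the path would run in two stages. The forecaster held that the saddle point would come late with respect to the hydrogen motion.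

Some conventions are needed from here on: the level is B3LYP-D3(BJ)/def2-SVP in the gas phase and the energies are given in electronic energy, unless something else is named; a barrier is counted from the minimum at the reactant end of the path. Further, bond orders are Wiberg bond orders in the IAO basis.

Where does the transition state lie, and how do the four bonds stand there? The things to look at are the distance between the two hydrogens, their two links to C4, and the gap from C4 to O2. The calculation places the top of the path as follows: 31% into the stretch of the path in which the bonds change, the electronic energy at B3LYP-D3(BJ)/def2-SVP in the gas phase stands at 114.1 kcal/mol above the minimum at the reactant end of the path; C4-O2 is 2.18 Å long (bond order 0.23), H4b-H4a is 0.86 Å long (0.63), C4-H4b is 1.49 Å long (0.35), C4-H4a is 2.07 Å long (0.31). On its position, the blind forecast that the transition state would be late does not hold: judged by how far the bond changes have come, the transition state is central.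

How high is the climb? The calculation gives a barrier of 114.1 kcal/mol in electronic energy above the minimum at the reactant end of the path at B3LYP-D3(BJ)/def2-SVP in the gas phase. On the same geometries it gives a barrier of 116.3 kcal/mol in electronic energy above the minimum at the reactant end of the path at ωB97M-V/def2-TZVP//B3LYP-D3(BJ)/def2-SVP in the gas phase. Held against the calculated height, the blind forecast of 96.0 kcal/mol for the barrier in electronic energy above the minimum at the reactant end of the path at B3LYP-D3(BJ)/def2-SVP in the gas phase came out 18.1 kcal/mol too low.

Do the bonds change one after the other? For the pair of forming bonds, H4b-H4a reaches half of its change at 24% of the stretch of the path in which the bonds change, whereas C4-O2 reaches half of its change at 74% of that stretch. On the sequence: the blind forecast that H4b-H4a would change before C4-O2 along the path holds: along the path C4-O2 lags behind H4b-H4a. For the two bonds from C4 to hydrogen the calculation adds that along the path C4-H4b changes before C4-O2, and that along the path C4-H4a changes before C4-O2.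

Does that sequence split the path into parts? On the shape of the path, the blind forecast that the path would run in two stages does not hold: the path runs in one stage.

What is left at the product end? There the ring bond and the departing dihydrogen are the things to inspect, along with the energy at which the path arrives: 98% into the stretch of the path in which the bonds change, the electronic energy at B3LYP-D3(BJ)/def2-SVP in the gas phase stands at 101.7 kcal/mol above the minimum at the reactant end of the path; C4-O2 is 1.57 Å long (bond order 0.80), H4b-H4a is 0.77 Å long (0.97), C4-H4b is 2.49 Å long (0.02), C4-H4a is 3.14 Å long (0.02).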